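In `CC(C)/[CH:2]=[S+:9]/[O-:3].C/[CH:1]=[CH:7]\C=O>>CC(C)[C@@H:2]1[S:9][O:3][C@@H:7](C=O)[C@H:1]1C`, two bonds have to be made, C2-C1 and O3-C7. C2-S9 drops to a single bond, and C1-C7 drops to a single bond. The step drawn here, read from left to right, is a 1,3-dipolar cycloaddition of a sulfine (a thiocarbonyl oxide) to an alkene. The product holds a five-membered ring of C2, S9, O3, C7 and C1; C2 carries the isopropyl group, C1 the methyl group and C7 the aldehyde group.

A careful reader asks what stands behind any barrier for this step. On which structures does each number rest? The saddle point and the minima on both sides were optimised at B3LYP-D3(BJ)/def2-SVP, and every other level here is a single point on those geometries. At the saddle point the reacting atoms form a ring of five atoms; the approach is exo, and the aldehyde's carbonyl group is s-cis to the C1-C7 double bond.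

Before any energy can mean anything, its terms must be fixed: what follows is electronic energy at B3LYP-D3(BJ)/def2-SVP in the gas phase wherever nothing else is named, with each barrier counted from the separated molecules. Three questions stay open. How high does the saddle point stand above the two molecules? What energy lies between the two sides? And how far do these numbers differ from level to level?

The calculation finds a barrier in electronic energy above the separated molecules at B3LYP-D3(BJ)/def2-SVP in the gas phase that comes to 8.6 kcal/mol. For the two sides it has a reaction energy of -40.3 kcal/mol in electronic energy between the separate, relaxed molecules of the two sides at B3LYP-D3(BJ)/def2-SVP in the gas phase.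

The next level keeps the basis set and takes another functional. What stands there? On those geometries the step has a barrier in electronic energy above the separated molecules at PBE0-D3(BJ)/def2-SVP//B3LYP-D3(BJ)/def2-SVP in the gas phase that comes to 8.0 kcal/mol. Going from B3LYP-D3(BJ)/def2-SVP to PBE0-D3(BJ)/def2-SVP//B3LYP-D3(BJ)/def2-SVP, in electronic energy in the gas phase, moves the barrier, counted from the separated molecules, by 0.6 kcal/mol, which counts as about the same. Its figure for the two sides is a reaction energy of -47.7 kcal/mol in electronic energy between the separate, relaxed molecules of the two sides at PBE0-D3(BJ)/def2-SVP//B3LYP-D3(BJ)/def2-SVP in the gas phase.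

One level remains, with another functional and another basis set. What has to be checked there is the same pair of numbers. On the same geometries the step now has a barrier in electronic energy above the separated molecules at ωB97X-D/6-311+G(d,p)//B3LYP-D3(BJ)/def2-SVP in the gas phase that comes to 16.3 kcal/mol. Going from B3LYP-D3(BJ)/def2-SVP to ωB97X-D/6-311+G(d,p)//B3LYP-D3(BJ)/def2-SVP, in electronic energy in the gas phase, raises the barrier, counted from the separated molecules, by 7.7 kcal/mol. For the two sides, the calculation has a reaction energy of -39.1 kcal/mol in electronic energy between the separate, relaxed molecules of the two sides at ωB97X-D/6-311+G(d,p)//B3LYP-D3(BJ)/def2-SVP in the gas phase. Outside that comparison, for steps of this kind the more reliable ωB97M-V/def2-TZVP puts the reaction energy about 7 kcal/mol higher than ωB97X-D/6-311+G(d,p) does, which would make it about -32 kcal/mol for this step. ωB97M-V/def2-TZVP also gives this step a barrier of 20.5 kcal/mol.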